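How high is the barrier of this step, when one and the same saddle point can be quoted as several correct numbers?

The step as drawn is `O=c1o[cH:8][cH:7][cH:4][c:3]1C(F)(F)F.FC(F)[C:6]#[CH:2]>>O=C1O[C@H:8]2[CH:7]=[CH:4][C@:3]1(C(F)(F)F)[CH:2]=[C:6]2C(F)F`. In the six-membered ring of the first reactant, C3 carries the trifluoromethyl group and stands next to the ring carbonyl carbon, while C8 carries a hydrogen and is bonded to the ring oxygen. In the alkyne, C6 carries the difluoromethyl group and C2 carries a hydrogen. Two bonds form, C3-C2 and C8-C6. C4-C7 rises to a double bond, C3-C4 and C7-C8 drop to single bonds, and C2-C6 is a double bond in the product. The step drawn here, read from left to right, is a Diels-Alder reaction of a 2-pyrone with an alkyne.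

Three questions are open. How high does the saddle point lie? What becomes of that height as one kind of energy gives way to the next? And from which starting point is it counted?

To begin with a reference, barriers are counted from the separated molecules; unless something else is named they are given in electronic energy, in the gas phase, at ωB97M-V/def2-TZVP//B3LYP-D3(BJ)/def2-SVP. The plain starting value is a barrier in electronic energy above the separated molecules at ωB97M-V/def2-TZVP//B3LYP-D3(BJ)/def2-SVP in the gas phase that comes to 19.7 kcal/mol. Next along the line of energies comes a barrier in electronic energy with zero-point energy above the separated molecules at ωB97M-V/def2-TZVP//B3LYP-D3(BJ)/def2-SVP in the gas phase that comes to 20.4 kcal/mol. The step then shows a barrier in enthalpy above the separated molecules at ωB97M-V/def2-TZVP//B3LYP-D3(BJ)/def2-SVP in the gas phase that comes to 19.9 kcal/mol. Thermal terms of the full kind bring us to a barrier in free energy (harmonic, 1 atm) above the separated molecules at ωB97M-V/def2-TZVP//B3LYP-D3(BJ)/def2-SVP in the gas phase that comes to 33.5 kcal/mol. A separate treatment of the low modes leads to a barrier in free energy (low modes after Grimme, 1 atm) above the separated molecules at ωB97M-V/def2-TZVP//B3LYP-D3(BJ)/def2-SVP in the gas phase that comes to 34.3 kcal/mol.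

One choice remains within the free energies. The standard state of a free energy for dissolved species is the reference concentration at which each species is taken when that free energy is quoted. On this footing the harmonic treatment has a barrier in free energy (harmonic, 1 M) above the separated molecules at ωB97M-V/def2-TZVP//B3LYP-D3(BJ)/def2-SVP in the gas phase that comes to 31.6 kcal/mol. The low-mode treatment has a barrier in free energy (low modes after Grimme, 1 M) above the separated molecules at ωB97M-V/def2-TZVP//B3LYP-D3(BJ)/def2-SVP in the gas phase that comes to 32.4 kcal/mol.

Now the starting point of the count. The two partners can also be taken as a complex, and that minimum at the reactant end of the path is a zero of its own. Counted from there, the calculation has a barrier in electronic energy above the complex of the two partners at ωB97M-V/def2-TZVP//B3LYP-D3(BJ)/def2-SVP in the gas phase that comes to 25.2 kcal/mol. The free energy on that zero is a barrier in free energy (harmonic, 1 atm) above the complex of the two partners at ωB97M-V/def2-TZVP//B3LYP-D3(BJ)/def2-SVP in the gas phase that comes to 29.7 kcal/mol.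

How far apart do the two zeros lie? Counted from the complex of the two partners the barrier in electronic energy at B3LYP-D3(BJ)/def2-SVP in the gas phase is 8.1 kcal/mol higher than counted from the separated molecules. One caution: in a basis of this size each partner borrows the other's basis functions once the two are close, which lowers the complex and the transition state by a few kcal/mol against the separated molecules (basis-set superposition).

Where does the step lead? The path has a -34.4 kcal/mol reaction energy in electronic energy between the minima at the two ends of the path at B3LYP-D3(BJ)/def2-SVP in the gas phase. It also has a -38.8 kcal/mol reaction energy in electronic energy between the minima at the two ends of the path at ωB97M-V/def2-TZVP//B3LYP-D3(BJ)/def2-SVP in the gas phase.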